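Each end of the nitrile imine in `[CH:6]#[N+:3][NH-:1].COC[C:4]#[N:9]>>COC[c:4]1[nH:1][n:3][cH:6][n:9]1`, C6 and N1, bears one hydrogen; in the partner, the cyano carbon C4 bears a methoxymethyl group and N9 is the terminal nitrogen. The step drawn here, read from left to right, is a 1,3-dipolar cycloaddition of a nitrile imine to a nitrile. In the nitrile imine, N3 stands between the two ends, with a formal positive charge on it and a formal negative charge on N1. Two bonds form: C6-N9 joins the carbon end of the nitrile imine to the cyano nitrogen, and N1-C4 joins its nitrogen end to the cyano carbon. C6-N3 and N9-C4 are triple bonds in the reactants and ring bonds in the product. The product `COC[c:4]1[n:9][cH:6][n:3][nH:1]1` holds a new five-membered triazole ring, uncharged as drawn, with N1 and C6 each bearing one hydrogen and C4 the methoxymethyl group. Counted from the separated molecules: electronic energies, gas phase, geometries from B3LYP-D3(BJ)/def2-SVP throughout. 8.9 kcal/mol at M06-2X/def2-TZVP, 7.1 kcal/mol at ωB97M-V/def2-TZVP: this step's barrier moves by -1.8 kcal/mol between the two. Over 39 steps of the class, computed alike, that change has a median of -2.0 kcal/mol; its middle eight tenths run from -2.3 kcal/mol to -1.3 kcal/mol: this step lies inside that span. For a next step of this class computed alike, add the class's median to its barrier at M06-2X/def2-TZVP and allow 0.7 kcal/mol either way for the barrier at ωB97M-V/def2-TZVP: it held in eight of ten or more of these steps. Taken as it is, this step's barrier at M06-2X/def2-TZVP misses the one at ωB97M-V/def2-TZVP by 1.8 kcal/mol; with the median added it reads 6.9 kcal/mol and misses by 0.2 kcal/mol: within the allowance. The 39 steps counted include this step.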